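Which bonds change in the reaction `C[CH:7]=[N+:2]=[N-:4].C[C:5](C)=[CH:1]C=O>>C[C@@H:7]1[N:2]=[N:4][C:5](C)(C)[C@@H:1]1C=O`, and how high is the barrier of this step?

Two bonds have to be made, C7-C1 and N4-C5. Nothing breaks outright: C7-N2 drops to a single bond, and C1-C5 drops to a single bond.

Take the partners one at a time. The diazo compound `C[CH:7]=[N+:2]=[N-:4]` is a chain of three atoms, C7, N2 and N4, and C7 bears a methyl group and a hydrogen. As drawn, N2 carries the formal positive charge and N4 the formal negative charge, while C7-N2 and N2-N4 are both double bonds. The unsaturated aldehyde `C[C:5](C)=[CH:1]C=O` has its carbon-carbon double bond between C1 and C5. C5 bears two methyl groups; C1 bears a hydrogen and the formyl group.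

Which ends join? The labels say it: C7, the carbon end of the chain, joins C1, the carbon with the formyl group, and N4, the nitrogen end, joins C5, the carbon with the two methyl groups. C7 and N4 are the two ends of the chain and C1 and C5 are neighbours, so a ring closes. Go round it in the product `C[C@@H:7]1[N:2]=[N:4][C:5](C)(C)[C@@H:1]1C=O`: C7, N2, N4, C5, C1 and back to C7, five ring atoms in all.

The product holds every atom of both partners, and both nitrogens stay in the ring. N2-N4 is drawn as a double bond here, just as it is in the diazo compound, and the formal charges on N2 and N4 are gone. C7 and C1 are stereocentres as drawn: C7 keeps its hydrogen and its methyl group, C1 its hydrogen and its formyl group. The carbon-oxygen double bond of the formyl group is drawn unchanged.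

At the saddle point the reacting atoms form a ring of five atoms, and the carbonyl of the formyl group is s-trans to the reacting C1-C5 double bond.

No structure was relaxed in a solvent: each number there rests on single points at the gas-phase geometries and is set against the gas phase; energies are electronic, at B3LYP-D3(BJ)/def2-SVP, the barrier counted from the complex of the two partners; 0.5 kcal/mol or less counts as about the same.

The calculation gives this step a barrier of 16.3 kcal/mol in the gas phase.

The conductor-like model lowers the barrier by 0.5 kcal/mol in acetonitrile and lowers it by 0.3 kcal/mol in toluene: both count as about the same as in the gas phase.

SMD lowers the barrier by 0.6 kcal/mol in acetonitrile and lowers it by 0.2 kcal/mol in toluene: the second counts as about the same as in the gas phase.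

For each solvent the two continuum models, the conductor-like one and SMD, give barriers within 0.5 kcal/mol of each other.

By charge is meant the IAO charge.

The labelled atoms are C7, N2 and N4 of the diazo group and C1 and C5 of the carbon-carbon double bond; at them C7-C1 and N4-C5 form, C7-N2 drops to a single bond and C1-C5 drops to a single bond.

Signs aside, the labelled atoms bear 0.36 e less charge at the transition state than at the reactant end of the path.

Of every 100 steps computed alike whose labelled atoms bear over 0.10 e less charge, signs aside, at the transition state, acetonitrile in the conductor-like model lowers the barrier in 31, leaves it about the same in 35 and raises it in 34: this step is one of the 35 with about the same barrier; in SMD acetonitrile lowers this step's barrier.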